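Bonds come before anything else, so I write the step down: `C[C:7](/[CH:5]=[CH:2]\[CH:6]=[C:10](\c1ccccn1)[CH:11]=[CH2:3])=[CH2:4]>>C/[C:7]1=[CH:5]/[CH:2]=[CH:6]\[C:10](c2ccccn2)=[CH:11]/[CH2:3][CH2:4]1`. C3-C4 forms and joins the two methylene ends. No bond breaks outright. The rest is a shift of the double bonds along the chain. C7-C4 drops to a single bond. C3-C11 drops to a single bond. C2-C5 and C10-C6 each drop to a single bond. C11-C10, C6-C2 and C5-C7 each rise to a double bond. The methyl group stays on C7 and the pyridyl group stays on C10. Counting around the product, I find a ring of eight carbons.

As drawn, from left to right, this step is an 8 pi electrocyclic ring closure of an octatetraene.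

The barrier is counted from the lowest conformer of the tetraene; the reactant end of the computed path is a coiled form of the chain that lies above that conformer, so a height counted from that end is smaller and is not the barrier of the reaction.

I now have three questions. How high is the climb to the saddle point? What becomes of that height when the kind of energy changes? From where is it counted?

I need a convention before any height. Unless something else is named, an energy here is an electronic energy at ωB97M-V/def2-TZVP on geometries from B3LYP-D3(BJ)/def2-SVP in the gas phase and a barrier is counted from the reactant at its lowest located minimum.

I start with the bare electronic energy. The calculation places the saddle point at a 13.6 kcal/mol barrier above the reactant at its lowest located minimum, in electronic energy at ωB97M-V/def2-TZVP//B3LYP-D3(BJ)/def2-SVP in the gas phase.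

Now I walk through the kinds of energy, one at a time. Zero-point energy goes on next, and I write down a 13.5 kcal/mol barrier above the reactant at its lowest located minimum, in electronic energy with zero-point energy at ωB97M-V/def2-TZVP//B3LYP-D3(BJ)/def2-SVP in the gas phase. Enthalpy is the next stop. There the step has a 12.9 kcal/mol barrier above the reactant at its lowest located minimum, in enthalpy at ωB97M-V/def2-TZVP//B3LYP-D3(BJ)/def2-SVP in the gas phase. Then comes free energy, where the computed value is a 15.0 kcal/mol barrier above the reactant at its lowest located minimum, in free energy (harmonic, 1 atm) at ωB97M-V/def2-TZVP//B3LYP-D3(BJ)/def2-SVP in the gas phase.

The low modes are the next thing to settle. The treatment after Grimme gives each vibration an entropy between that of a harmonic oscillator and that of a free rotor, the softer the vibration the closer to the rotor, and it keeps zero-point energy and enthalpy harmonic. With that treatment I note a 14.4 kcal/mol barrier above the reactant at its lowest located minimum, in free energy (low modes after Grimme, 1 atm) at ωB97M-V/def2-TZVP//B3LYP-D3(BJ)/def2-SVP in the gas phase.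

The standard state is the remaining switch. I flip it for the plain harmonic treatment and get a 15.0 kcal/mol barrier above the reactant at its lowest located minimum, in free energy (harmonic, 1 M) at ωB97M-V/def2-TZVP//B3LYP-D3(BJ)/def2-SVP in the gas phase. I flip it for the Grimme treatment and get a 14.4 kcal/mol barrier above the reactant at its lowest located minimum, in free energy (low modes after Grimme, 1 M) at ωB97M-V/def2-TZVP//B3LYP-D3(BJ)/def2-SVP in the gas phase.

That settles the kinds of energy, and the question of the starting point is still open. The path has an end of its own on the reactant side. Counted from there, the same saddle point carries a 5.6 kcal/mol barrier above the minimum at the reactant end of the path, in electronic energy at ωB97M-V/def2-TZVP//B3LYP-D3(BJ)/def2-SVP in the gas phase.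

Now I go on to the ring at the far end of the path. The step has a reaction energy that comes to -26.3 kcal/mol between the minima at the two ends of the path, in electronic energy at ωB97M-V/def2-TZVP//B3LYP-D3(BJ)/def2-SVP in the gas phase. It also has a reaction energy that comes to -23.1 kcal/mol between the minima at the two ends of the path, in electronic energy at B3LYP-D3(BJ)/def2-SVP in the gas phase.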